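What does the barrier of this step come to in two kinds of calculation, and what do I allow for on a next step of its class?

Start with what each reacting atom carries in the drawing, `CCC/[C:9](C)=[S+:8]/[O-:5].FC(F)(F)C[C:2]#[CH:4]>>CCC[C@:9]1(C)[S:8][O:5][CH:4]=[C:2]1CC(F)(F)F`. As drawn, from left to right, this step is a 1,3-dipolar cycloaddition of a sulfine (a thiocarbonyl oxide) to an alkyne.

The sulfine is `CCC/[C:9](C)=[S+:8]/[O-:5]`. Its carbon, C9, bears a methyl group and a propyl group and no hydrogen, and it is doubly bonded to S8. S8 carries the formal positive charge and is singly bonded to O5, which carries the formal negative charge. So C9, S8 and O5 make a chain of three atoms, with carbon at one end and oxygen at the other.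

The alkyne is `[CH:4]#[C:2]CC(F)(F)F`, and its triple bond joins C2 and C4. C4 is the end carbon and bears one hydrogen. C2 is the inner carbon and bears a methylene group, and that methylene carries a trifluoromethyl group.

Now pair the ends of the chain with the two alkyne carbons. Two bonds form: C9-C2 joins the carbon of the sulfine to the inner alkyne carbon, and O5-C4 joins the oxygen to the end carbon. C9-S8 drops to a single bond, and C2-C4 drops from a triple to a double bond.

What is new in the product, `CCC[C@:9]1(C)[S:8][O:5][CH:4]=[C:2]1CC(F)(F)F`, is a five-membered ring of C9, S8, O5, C4 and C2, and the formal charges are gone. C9 is now a stereocentre bearing methyl, propyl, S8 and C2; C4 keeps its hydrogen and now bears O5.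

Both barriers are electronic energies in the gas phase, counted from the separated molecules, on geometries from B3LYP-D3(BJ)/def2-SVP. From B3LYP/def2-SVP to B3LYP-D3(BJ)/def2-SVP this step's barrier goes from 23.7 kcal/mol to 15.5 kcal/mol: by -8.2 kcal/mol. That move has a median of -8.9 kcal/mol in its class (511 steps computed alike) and runs from -10.6 kcal/mol to -6.8 kcal/mol in eight of ten: this step lies inside that span. What to allow for on a next step of this class computed alike: 2.1 kcal/mol around the barrier at B3LYP/def2-SVP with the class's median added, as in eight of ten or more of these steps. On this step itself 23.7 kcal/mol with the median added gives 14.8 kcal/mol, 0.7 kcal/mol from the 15.5 kcal/mol at B3LYP-D3(BJ)/def2-SVP: within that allowance. Oxidised sulfur needs a larger basis than def2-SVP. With the geometries unchanged, a better level, ωB97M-V/def2-TZVP, gives this step a barrier of 25.3 kcal/mol.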